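What happens when these two molecules meet, and how high is the barrier?

Start with the groups on the reacting atoms. Partner A is `[N-:6]=[N+:1]=[N:8]c1cccc(F)c1`, which bears N1, N6 and N8, and partner B is `C[C:2]1=[C:5](C)C(=O)OC1=O`, which bears C2 and C5. N8 carries an aromatic ring with a fluorine meta to it, N1 is the middle nitrogen, and N6 is the bare end of the chain. C2 and C5 share the double bond. Each of them bears a methyl group and is bonded to a carbonyl carbon of the cyclic anhydride.

The step as drawn is `Fc1cccc([N:8]=[N+:1]=[N-:6])c1.C[C:2]1=[C:5](C)C(=O)OC1=O>>C[C@@:2]12C(=O)OC(=O)[C@:5]1(C)[N:6]=[N:1][N:8]2c1cccc(F)c1`. The step drawn here, read from left to right, is a 1,3-dipolar cycloaddition of an azide to an alkene. Two bonds form, N8-C2 and N6-C5, while C2-C5 and N8-N1 each drop to a single bond.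

From these structures the forecaster reasoned that the filled orbital of partner A would feed the empty orbital of partner B. It mistakenly reasoned that N6 should hold the larger share of that filled orbital, which in an azide is largest on the substituted nitrogen, N8, and from its premise concluded that N6-C5 should be further developed than N8-C2 at the transition state. The forecaster reasoned, again mistakenly, that N8 should be the poorer nucleophile because it bears the aromatic ring; N8 is in fact the nucleophilic end of the azide. It expected N6-C5 to be the shorter contact and N8-C2 the longer one. It also expected the methyl groups on partner B to add to the barrier.

Now to the transition state, where the reacting atoms form a ring of five. The optimised structure has lengths of 2.09 Å for N8-C2 and 2.04 Å for N6-C5 at the transition state. For the contact at the aromatic nitrogen, the forecast of 2.32 Å for N8-C2 is 0.23 Å longer than the calculated value. The forecast of 2.12 Å for N6-C5 is 0.08 Å longer than the calculated value and counts as a hit.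

To follow how far each bond has come, note that by bond order is meant the Wiberg bond order in the IAO basis, by charge the IAO charge, at B3LYP-D3(BJ)/def2-SVP. The new contacts stand at N8-C2 with a bond order of 0.36 at the transition state and N6-C5 with a bond order of 0.41. The bonds present in the reactants stand at C2-C5 with a bond order of 1.33 and N8-N1 with a bond order of 1.37. Turning to progress, N8-C2 has covered 38% of the way to its product bond order. Likewise, N6-C5 has covered 44% of the way to its product bond order. The blind forecast that N6-C5 would be further along than N8-C2 at the transition state has the numbers leaning in its favour: they put N6-C5 ahead, though not by enough on every measure for a firm call. Where does this point lie on the path? This is a central transition state, and the path has a single stage.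

Next comes the height of the climb. Unless something else is named, barriers are counted from the separated molecules and given in electronic energy, in the gas phase, at B3LYP-D3(BJ)/def2-TZVP//B3LYP-D3(BJ)/def2-SVP. The calculation arrives at a barrier that comes to 19.2 kcal/mol in electronic energy above the separated molecules at B3LYP-D3(BJ)/def2-TZVP//B3LYP-D3(BJ)/def2-SVP in the gas phase. The blind forecast of 18.0 kcal/mol for the barrier in electronic energy above the separated molecules at B3LYP-D3(BJ)/def2-TZVP//B3LYP-D3(BJ)/def2-SVP in the gas phase lies 1.2 kcal/mol under the calculated value and counts as a hit.

What does it cost to bend each partner into shape? The electronic distortion energy of partner A at B3LYP-D3(BJ)/def2-SVP in the gas phase, 25.9 kcal/mol, is larger than that of partner B, 12.4 kcal/mol. The 25.9 kcal/mol of electronic energy to distort partner A, the 12.4 kcal/mol of electronic energy to distort partner B and the electronic interaction energy of -24.2 kcal/mol between them add up to the barrier of 14.1 kcal/mol in electronic energy above the separated molecules at B3LYP-D3(BJ)/def2-SVP in the gas phase.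

At the end of the step stands a reaction energy that comes to -9.2 kcal/mol in electronic energy between the separate, relaxed molecules of the two sides at B3LYP-D3(BJ)/def2-TZVP//B3LYP-D3(BJ)/def2-SVP in the gas phase. With the geometries unchanged, a better level, ωB97M-V/def2-TZVP, gives this step a barrier of 20.0 kcal/mol and a reaction energy of -20.2 kcal/mol.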